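In `C[CH:1]=[N+:9]=[N-:5].CC/[CH:8]=[CH:2]/C=O>>CC[C@H:8]1[N:5]=[N:9][C@@H:1](C)[C@@H:2]1C=O`, two bonds have to be made, C1-C2 and N5-C8, and C1-N9 and C2-C8 each drop to a single bond. Nothing leaves: every atom of both partners is present in the product.

What does the first partner bring? In `C[CH:1]=[N+:9]=[N-:5]`, C1 carries a methyl group and one hydrogen and is doubly bonded to N9. N9 bears a formal positive charge and is doubly bonded to N5, the terminal nitrogen, which bears a formal negative charge. The three atoms C1, N9 and N5 form a chain, and both of its ends are open to a new bond.

What does the second partner bring? In `CC/[CH:8]=[CH:2]/C=O`, the double bond C2-C8 is drawn trans. C2 carries the aldehyde group and C8 carries the ethyl group. These two carbons are the atoms that receive the ends of the chain.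

Which end goes to which carbon? The product `CC[C@H:8]1[N:5]=[N:9][C@@H:1](C)[C@@H:2]1C=O` answers this as drawn. C1, the carbon with the methyl group, is joined to C2, the carbon with the aldehyde group. N5 is joined to C8, the carbon with the ethyl group. So a five-membered ring closes, running C8, N5, N9, C1, C2, with the two nitrogens side by side and joined by a double bond. The formal charges of the first partner are gone from this drawing, and C1, C2 and C8 are all stereocentres in it.

How is the step built? C1-C2 and N5-C8 form in the same step. At the transition state the reacting atoms C1, C2, C8, N5 and N9 form a ring of five atoms, and the aldehyde carbonyl group is s-trans to the reacting double bond C2-C8.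

How high is this saddle point?

Each number in a solvent rests on single points at the gas-phase geometries, in electronic energy at B3LYP-D3(BJ)/def2-SVP, and is set against the gas phase; the barrier is counted from the complex of the two partners; up to 0.5 kcal/mol counts as about the same. For this step the calculation gives a barrier of 15.1 kcal/mol in the gas phase.

In acetonitrile the conductor-like model lowers the barrier by 1.0 kcal/mol and SMD lowers it by 0.9 kcal/mol. In toluene the conductor-like model lowers the barrier by 0.6 kcal/mol and SMD lowers it by 0.3 kcal/mol: the second counts as about the same as in the gas phase. Between the two solvents in the conductor-like model the barrier differs by 0.4 kcal/mol, which counts as about the same.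

The charges are IAO charges. The labelled atoms are C1, N9 and N5 of the diazo unit and C2 and C8 of the carbon-carbon double bond as drawn; at them C1-C2 and N5-C8 form, C1-N9 and C2-C8 drop to single bonds, and N9-N5 stands double in both drawings. Signs aside, the labelled atoms bear 0.25 e less charge at the transition state than at the reactant end of the path. In every 100 steps computed alike whose labelled atoms bear over 0.10 e less charge, signs aside, at the transition state, acetonitrile in the conductor-like model lowers the barrier in 31, raises it in 33 and leaves it about the same in 36: this step belongs to the 31 with the lower barrier; in SMD acetonitrile lowers this step's barrier.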